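Bonds to make and bonds to change, by atom label, all read off this drawn reaction: `COC(=O)C[C:9]#[N+:1][S-:4].C[Se][CH:8]=[CH2:7]>>COC(=O)C[C:9]1=[N:1][S:4][CH2:7][C@H:8]1[Se]C`. The step drawn here, read from left to right, is a 1,3-dipolar cycloaddition of a nitrile sulfide to an alkene.

Two bonds form here: C9-C8 and S4-C7. C9-N1 drops to a double bond, and C8-C7 drops to a single bond. No bond breaks as drawn: every pair of atoms joined on the left is still joined on the right.

Now the partners. The three-atom chain of the nitrile sulfide `COC(=O)C[C:9]#[N+:1][S-:4]` runs C9, N1, S4. C9 is triple-bonded to N1, N1 carries the formal plus charge, and S4 carries the formal minus charge and has N1 as its only neighbour. The other substituent on C9 is a methylene group, and that methylene carries the methyl ester. None of the ester atoms has a label, and none of them has a bond that changes.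

The alkene `[CH2:7]=[CH:8][Se]C` is methyl vinyl selenide, with C8-C7 as its double bond. C8 carries one hydrogen and the methylseleno group, attached through selenium. C7 is the methylene end, with two hydrogens and no other substituent.

The pairing as drawn: C9, at one end of the chain, bonds to C8, the carbon with selenium on it. S4, at the other end, bonds to C7, the methylene end. N1 is the middle atom of the chain and gets no new partner.

New in the product `COC(=O)C[C:9]1=[N:1][S:4][CH2:7][C@H:8]1[Se]C` is a five-membered ring holding C9, N1, S4, C7 and C8, and the formal charges are gone. C8 now bears the methylseleno group as a ring stereocentre, drawn with one configuration, and C7 is a ring methylene on sulfur.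

Both barriers count from the separated molecules, at B3LYP-D3(BJ)/def2-SVP, with geometries and harmonic frequencies of that level, as ideal gases at 298.15 K and 1 atm each; in this class two molecules meet at the saddle point. The Gibbs free energy of activation is the electronic barrier plus the changes in zero-point energy and thermal enthalpy, plus the entropy term, which is minus the temperature times the change in entropy. This reaction's barrier: 2.0 kcal/mol in electronic energy, 16.6 kcal/mol in free energy; the correction is +14.6 kcal/mol. The entropy term alone comes to +14.0 kcal/mol: at the saddle point two molecules move as one unit, and free motion has turned into vibration. In the 491 reactions counted for this class the median correction is +13.3 kcal/mol, four in five from +12.2 kcal/mol to +14.8 kcal/mol; here it lies inside that range. Among these reactions a correction of +13.3 kcal/mol brought the electronic barrier to the one in free energy, within a margin of 1.5 kcal/mol, in at least four cases in five. For this reaction the sum is 15.3 kcal/mol, the computed barrier 16.6 kcal/mol: a gap of 1.3 kcal/mol, inside the margin.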